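`CO[C:4](=O)[C@:6]1(C)[CH:5]=[CH:2][CH:8]=[C:1]1C(F)F`

Both reactions carry the same ester group from one ring carbon to its neighbour on a five-membered carbon ring, and both start from a carbon C6 that holds this ester group and a methyl group. The reaction of the difluoromethyl member is drawn as `CO[C:4](=O)[C@:6]1(C)[CH:5]=[CH:2][CH:8]=[C:1]1C(F)F>>CO[C:4](=O)[C@H:5]1[C:6](C)=[C:1](C(F)F)[CH:8]=[CH:2]1`. The ester carbon C4 leaves C6 and attaches to C5 in the same step: C4-C5 forms and C4-C6 breaks. The ring double bonds shift as well: C6-C1 and C2-C8 each rise to a double bond, and C5-C2 and C8-C1 each drop to a single bond. The one change lies on C1, where the difluoromethyl group of `CO[C:4](=O)[C@:6]1(C)[CH:5]=[CH:2][CH:8]=[C:1]1C(F)F` gives way to the methoxy group of `CO[C:4](=O)[C@:6]1(C)[CH:5]=[CH:2][CH:8]=[C:1]1OC`. C1 is bonded to C6, the atom that loses the ester carbon, and is itself no end of the bond that forms or the bond that breaks. What does this one group do to the barrier? Which of the two bonds at C4 differs between the members at the transition state, and what becomes of the charges on the reacting carbons?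

As a convention, unless something else is named, an energy here is an electronic energy at ωB97M-V/def2-TZVP on geometries from B3LYP-D3(BJ)/def2-SVP in the gas phase and a barrier is counted from the reactant at its lowest located minimum. In the calculation, going from the methoxy member to the difluoromethyl member lowers the barrier in electronic energy above the reactant at its lowest located minimum at ωB97M-V/def2-TZVP//B3LYP-D3(BJ)/def2-SVP in the gas phase by 2.3 kcal/mol, from 33.0 kcal/mol to 30.7 kcal/mol. The two members also have a second pair of barriers: the barrier in electronic energy above the reactant at its lowest located minimum at B3LYP-D3(BJ)/def2-SVP in the gas phase for the methoxy member, 30.3 kcal/mol, and that for the difluoromethyl member, 29.6 kcal/mol, are about the same.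

Now the transition state of each member. For what comes next, the bond orders are of Wiberg's kind, in the IAO basis and the charges are IAO charges, at B3LYP-D3(BJ)/def2-SVP. The changed group stands next to C6. The bond to take up then is the one at C6. How far has C4-C6 broken at the transition state? The share of its change in bond order that C4-C6 has made at the transition state of the difluoromethyl member, 56%, is larger than that at the transition state of the methoxy member, 49%. And how far has C4-C5 formed at the other end of the shift? The share of its change in bond order that C4-C5 has made at the transition state of the methoxy member, 52%, is larger than that at the transition state of the difluoromethyl member, 45%. Within one member the two bonds can be set against each other: C4-C5 and C4-C6 are about equally far along at the transition state of the methoxy member. Along the path as a whole, the transition state is central in both members. The product ring has the ester group on C5 and the methyl group on the double-bonded C6; for this end of the step, the reaction energy in electronic energy between the reactant and the product, each at its lowest located minimum at ωB97M-V/def2-TZVP//B3LYP-D3(BJ)/def2-SVP in the gas phase for the methoxy member, 0.9 kcal/mol, and that for the difluoromethyl member, 0.4 kcal/mol, are about the same.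

Charges remain. The ester carbon is the atom that moves: the charge on C4 at the transition state of the methoxy member, 0.51 e, and that at the transition state of the difluoromethyl member, 0.52 e, are about the same. At C5, the carbon that receives it, the charge on C5 at the transition state of the difluoromethyl member, -0.14 e, is more positive than that at the transition state of the methoxy member, -0.17 e. At C6, the carbon next to the changed group, the charge on C6 at the transition state of the difluoromethyl member, 0.03 e, is more positive than that at the transition state of the methoxy member, -0.02 e. Does the charge on C6 at the transition state go along with the barrier here?

In this pair the lower barrier in electronic energy above the reactant at its lowest located minimum at ωB97M-V/def2-TZVP//B3LYP-D3(BJ)/def2-SVP in the gas phase goes with the more positive charge on C6 at the transition state.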